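`C[C:3]1(C)[CH:8]=[C:6](c2ccccc2)[CH:9]=[CH:2][S:7]1`

Straight off the drawing: two methyl groups on C3, a phenyl group on C6, and one hydrogen each on C2, C8 and C9, in `C[C:3]1(C)[CH:8]=[C:6](c2ccccc2)[CH:9]=[CH:2][S:7]1>>C[C:3](C)=[CH:8]/[C:6](c1ccccc1)=[CH:9]\[CH:2]=[S:7]`. The step drawn here, read from left to right, is a six-electron ring opening of a 2H-thiopyran, in which the bond from sulfur to the saturated ring carbon breaks, to an open-chain thiocarbonyl compound with a cis middle double bond.

The reactant `C[C:3]1(C)[CH:8]=[C:6](c2ccccc2)[CH:9]=[CH:2][S:7]1` is a six-membered ring of five carbons and one sulfur. S7 has two neighbours, C2 and C3, and carries nothing else. C3 has four single bonds: to S7, to C8 and to its two methyl carbons. The ring's double bonds are C8-C6 and C9-C2, with the single bond C6-C9 between them, and the phenyl group sits on C6. The product `C[C:3](C)=[CH:8]/[C:6](=[CH:9]\[CH:2]=[S:7])c1ccccc1` is an open chain running C3, C8, C6, C9, C2, S7, with sulfur at one end and the dimethyl-substituted C3 at the other.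

Bond changes, as drawn: S7-C3 breaks, and no previously unbonded pair of atoms becomes bonded. S7-C2 rises to a double bond. C3-C8 rises to a double bond. C6-C9 rises to a double bond, and that is the middle one, with the phenyl group on its C6 end. C8-C6 drops to a single bond. C9-C2 drops to a single bond. Note for later: S7 now has C2 as its one neighbour, and both methyl groups sit on a double-bonded carbon.

Electronic energies in the gas phase are used throughout; reaction energies are differences between the reactant and the product, each at its lowest located minimum; one set of geometries, optimised at B3LYP-D3(BJ)/def2-SVP, serves both levels. For this step the calculation gives a reaction energy of 10.1 kcal/mol at B3LYP/def2-SVP and of 12.4 kcal/mol at B3LYP-D3(BJ)/def2-SVP: the reaction energy shifts by +2.3 kcal/mol. Within the class, over 290 counted steps, the shift has its median at +2.7 kcal/mol; +1.4 kcal/mol to +4.0 kcal/mol holds eight of ten; this step is among those counted and lies inside that span. For a further step in this class, add 2.7 kcal/mol to its reaction energy at B3LYP/def2-SVP to estimate the one at B3LYP-D3(BJ)/def2-SVP, give or take 1.3 kcal/mol, that span's farthest reach from its median; what the margin covers is the shift's spread among the counted steps, not the error of either level. This step by the rule: 10.1 kcal/mol plus 2.7 kcal/mol comes to 12.8 kcal/mol, against 12.4 kcal/mol at B3LYP-D3(BJ)/def2-SVP; the two values lie 0.4 kcal/mol apart, inside the margin.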